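Look at the left side of this drawing with me: `O=[c:2]1[o:3][n:7][c:8](-[c:4]2ccccc2-c2cccnc2)[o:5]1>>O=[C:2]=[O:3].c1cncc(-c2cccc[c:4]2[N:7]=[C:8]=[O:5])c1`. The left-hand molecule holds a five-membered ring. Around it run C2, O3, N7, C8 and O5. C2 carries a carbonyl oxygen and sits between O3 and O5. N7 is bonded to O3, and C8 sits between N7 and O5. C8 also carries an aryl ring through C4, and the ring carbon next to C4 bears a pyridine ring. Now the right side: C2 and O3 stand in carbon dioxide, and N7 sits on C4, bonded to C8 and O5 as the isocyanate group.

The step drawn here, read from left to right, is a loss of carbon dioxide from a dioxazolone to an isocyanate (the Lossen type).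

Which bonds change? C4-N7 forms, and C4-C8, N7-O3 and C2-O5 break.

What would you predict from the structures alone? The forecaster pictured a single event with the aryl carbon sliding from C8 onto N7 as carbon dioxide leaves. It reasoned that the weak nitrogen-oxygen bond would be the natural point of failure. The forecaster argued that a step reorganising so many bonds at once would have to pay for geometric distortion. It expected a barrier typical of thermal decompositions that need heating well above room temperature. The forecaster reasoned that carbon dioxide and the cumulated double bonds of the isocyanate would make the reaction energy strongly negative.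

So how high is the climb?

The level is ωB97M-V/def2-TZVP//B3LYP-D3(BJ)/def2-SVP in the gas phase and the energies are given in electronic energy, unless something else is named; a barrier is counted from the reactant at its lowest located minimum.

For this saddle point the calculation gives a 42.0 kcal/mol barrier in electronic energy above the reactant at its lowest located minimum at ωB97M-V/def2-TZVP//B3LYP-D3(BJ)/def2-SVP in the gas phase.

On the height of the climb: the blind forecast of 33.0 kcal/mol for the barrier in electronic energy above the reactant at its lowest located minimum at ωB97M-V/def2-TZVP//B3LYP-D3(BJ)/def2-SVP in the gas phase was 9.0 kcal/mol too low.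

From where do you count? One molecule goes in here. The minimum at the reactant end of the path is a starting point of its own, and from it you count a 42.0 kcal/mol barrier in electronic energy above the minimum at the reactant end of the path at ωB97M-V/def2-TZVP//B3LYP-D3(BJ)/def2-SVP in the gas phase.

What happens when you keep the structures and change the method? With the saddle point and the minima on both sides kept as optimised at B3LYP-D3(BJ)/def2-SVP, the barrier in electronic energy above the reactant at its lowest located minimum in the gas phase comes to 37.8 kcal/mol at B3LYP-D3(BJ)/def2-SVP, 49.2 kcal/mol at M06-2X/6-31G(d), 45.8 kcal/mol at ωB97X-D/def2-SVP, 42.8 kcal/mol at ωB97X-D/def2-TZVP and 42.0 kcal/mol at ωB97M-V/def2-TZVP.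

Now take the shifts one at a time. To begin with, set against B3LYP-D3(BJ)/def2-SVP, M06-2X/6-31G(d)//B3LYP-D3(BJ)/def2-SVP raises the barrier, counted from the reactant at its lowest located minimum, by 11.4 kcal/mol, both in electronic energy in the gas phase. Next, set against B3LYP-D3(BJ)/def2-SVP, ωB97X-D/def2-SVP//B3LYP-D3(BJ)/def2-SVP raises the barrier, counted from the reactant at its lowest located minimum, by 8.0 kcal/mol, both in electronic energy in the gas phase. Then, set against B3LYP-D3(BJ)/def2-SVP, ωB97X-D/def2-TZVP//B3LYP-D3(BJ)/def2-SVP raises the barrier, counted from the reactant at its lowest located minimum, by 5.0 kcal/mol, both in electronic energy in the gas phase.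

Where does the step lead?

The path ends with a -43.9 kcal/mol reaction energy in electronic energy between the minima at the two ends of the path at ωB97M-V/def2-TZVP//B3LYP-D3(BJ)/def2-SVP in the gas phase.

The same two ends carry a -49.5 kcal/mol reaction energy in electronic energy between the minima at the two ends of the path at B3LYP-D3(BJ)/def2-SVP in the gas phase.

The separated molecules give a -40.7 kcal/mol reaction energy in electronic energy between the separate, relaxed molecules of the two sides at ωB97M-V/def2-TZVP//B3LYP-D3(BJ)/def2-SVP in the gas phase.

The blind forecast of -36.0 kcal/mol for the reaction energy in electronic energy between the separate, relaxed molecules of the two sides at ωB97M-V/def2-TZVP//B3LYP-D3(BJ)/def2-SVP in the gas phase was 4.7 kcal/mol too high.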